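Which bonds change in the step `C[C:6](/[CH:10]=[CH:5]\[CH:7]=[C:4](\OC(F)(F)F)[CH:11]=[CH2:1])=[CH2:9]>>C/[C:6]1=[CH:10]/[CH:5]=[CH:7]\[C:4](OC(F)(F)F)=[CH:11]/[CH2:1][CH2:9]1`, how far have they come at the transition state, and how high is the barrier?

C1-C9 has to form, joining the two methylene ends of the chain, and no bond has to break outright. Along the chain, C1-C11, C4-C7, C5-C10 and C6-C9 each drop to a single bond, while C11-C4, C7-C5 and C10-C6 each rise to a double bond. The product is a ring of eight carbon atoms. Two groups sit on the chain: a methyl group on C6, which is bonded to C9, and a trifluoromethoxy group on C4, which is bonded to C11, the neighbour of C1.

Two questions stand open. How far has C1-C9 come at the saddle point, and how far have the chain bonds moved with it? And does either end give up electrons to the other as they meet?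

By bond order is meant the Wiberg bond order in the IAO basis, by charge the IAO charge, at B3LYP-D3(BJ)/def2-SVP. The finished ring has C1-C9 measuring 1.53 Å at the product end of the path. The optimised saddle point has C1-C9 measuring 2.35 Å at the transition state and a bond order of 0.29 for C1-C9. C1-C9 stands at 25% of its change in bond order. Walking the chain from C1, the calculation has a bond order of 1.56 for C1-C11 and a bond order of 1.30 for C11-C4. Then come a bond order of 1.48 for C4-C7 and a bond order of 1.33 for C7-C5. Then come a bond order of 1.53 for C5-C10, a bond order of 1.29 for C10-C6 and a bond order of 1.54 for C6-C9.

Now the two ends. The calculation places a charge of -0.25 e on C1 at the reactant end of the path beside a charge of -0.24 e on C1 at the transition state. At the opposite end stand a charge of -0.27 e on C9 at the reactant end of the path and a charge of -0.25 e on C9 at the transition state.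

Where between reactant and product does the saddle point lie? The transition state is early.

The step drawn here, read from left to right, is an 8 pi electrocyclic ring closure of an octatetraene. The barrier is counted from the lowest conformer of the tetraene; the reactant end of the computed path is a coiled form of the chain that lies above that conformer, so the small height over that end is not the barrier of the reaction.

How high is the step? Unless the sentence names something else, read every energy as electronic energy at PBE0-D3(BJ)/def2-TZVP on geometries from B3LYP-D3(BJ)/def2-SVP in the gas phase and every barrier as measured from the reactant at its lowest located minimum. The tetraene faces a barrier of 10.4 kcal/mol above the reactant at its lowest located minimum, in electronic energy at PBE0-D3(BJ)/def2-TZVP//B3LYP-D3(BJ)/def2-SVP in the gas phase. Where the step ends is given by a reaction energy that comes to -18.2 kcal/mol between the reactant and the product, each at its lowest located minimum, in electronic energy at PBE0-D3(BJ)/def2-TZVP//B3LYP-D3(BJ)/def2-SVP in the gas phase.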